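Right, eyes on the board, please. We begin at the reactant end of the path, with every bond still as drawn. Here is the step from left to right, with labels on the reacting atoms: `CCC(=O)[C:9]1=[N:4][C@@H:1](C)[CH2:3]1>>CCC(=O)[C:9](/[N:4]=[CH:1]/C)=[CH2:3]`. As drawn, from left to right, this step is a four-electron ring opening of a 1-azetine.

Take the left side. What do you see? The left side holds a four-membered ring. Walk round it with me: C9, N4, C1, C3, and back to C9. The double bond of the ring joins C9 and N4. C1 carries a methyl group and one hydrogen, and C3 is a plain methylene carbon. C9 carries a ketone group, with an ethyl group on its carbonyl carbon.

Now the right side. What has become of the ring? It is gone, and you are looking at an open chain. Start at the methylene end, C3, which is doubly bonded to C9. From C9 you go on to N4, and N4 is doubly bonded to C1, which still holds its methyl group and its hydrogen. The ketone group appears unchanged on both sides.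

Which bonds must change, then? Go through them one at a time. C3-C1 breaks. C3-C9 rises to a double bond. N4-C1 rises to a double bond. C9-N4 drops to a single bond. Leaving the ketone aside, the left side has one double bond and the right side has two.

So here is what is open, and I want you to keep these questions in mind. How high is the climb from the ring to the chain? Where along the path does the transition state lie? How many stages does the path hold? And where does the product end stand against the reactant end?

You need two conventions for what comes next. What follows is electronic energy at B3LYP-D3(BJ)/def2-SVP in the gas phase wherever nothing else is named, with each barrier counted from the minimum at the reactant end of the path. Also, by bond order is meant the Wiberg bond order in the IAO basis.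

Follow the path up to the saddle point. Where do you find it? The transition state comes at 40% of the stretch of the path in which the bonds change. Now look at the one bond that breaks, C3-C1, at that spot. 40% into the stretch of the path in which the bonds change, the electronic energy at B3LYP-D3(BJ)/def2-SVP in the gas phase stands at 31.0 kcal/mol above the minimum at the reactant end of the path; C3-C1 is 2.11 Å long (bond order 0.57).

How high is the climb for the whole step? The calculation gives a barrier of 31.0 kcal/mol in electronic energy above the minimum at the reactant end of the path at B3LYP-D3(BJ)/def2-SVP in the gas phase. Beside it stands a barrier of 34.0 kcal/mol in electronic energy above the minimum at the reactant end of the path at ωB97M-V/def2-TZVP//B3LYP-D3(BJ)/def2-SVP in the gas phase.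

Where does that saddle point stand between the two ends? Judged by how far the bond changes have come, the transition state is central. And the breaking bond, taken by itself? C3-C1 is half changed at 43% of the stretch of the path in which the bonds change. How many stages, then? Along the path the bonds change in one stage.

Now move on to the product side of the saddle point, and look once more at the length and the bond order of the breaking bond. 74% into the stretch of the path in which the bonds change, the electronic energy at B3LYP-D3(BJ)/def2-SVP in the gas phase stands at 18.1 kcal/mol above the minimum at the reactant end of the path; C3-C1 is 2.39 Å long (bond order 0.18). At 74% of that stretch the path is not yet at its end: the energy there lies 26.6 kcal/mol above the minimum at the product end of the path. The calculation finds a reaction energy in electronic energy between the minima at the two ends of the path at B3LYP-D3(BJ)/def2-SVP in the gas phase that comes to -8.5 kcal/mol.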